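Take the groups on and next to the reacting atoms as you read `C/[C:4](N)=[C:7](/C)N[CH:6]=[O:3]>>C[C:4]1(N)[O:3][CH:6]2N[C:7]21C`: a methyl group and an amino group stand on C4, a methyl group and a nitrogen stand on C7, and that nitrogen carries a formyl group made up of C6 and O3. A class here gathers steps in which the same bonds change; in this step a carbon-carbon bond forms, a carbon-oxygen bond forms, a carbon-carbon double bond becomes a single bond and a carbon-oxygen double bond becomes a single bond; its fellow members are steps that start from one molecule, from a public data set, recomputed here. In the steps of one class the same bonds change and the same ones share an atom; the members have at most 9 non-hydrogen atoms. What have you got in the reactant? It is one open-chain molecule with two double bonds, C7-C4 between carbons and C6-O3 in the formyl group, and a nitrogen bearing one hydrogen links C7 to C6. Which bonds change? C7-C6 forms, and C4-O3 forms in the same step. C7-C4 drops to a single bond, and C6-O3 drops to a single bond. What is new in the product? Two rings share the new C7-C6 bond: a ring of four atoms runs through C4, O3, C6 and C7, and a ring of three atoms holds C6, C7 and the nitrogen. C4 now bears O3 beside its methyl and amino groups, and C6 keeps one hydrogen and has O3, the nitrogen and C7 as neighbours. On geometries from B3LYP-D3(BJ)/def2-SVP throughout: electronic energies in the gas phase, with barriers from the minimum at the reactant end of the path. From B3LYP/def2-SVP to B3LYP-D3(BJ)/def2-SVP this step's barrier goes from 68.7 kcal/mol to 68.4 kcal/mol: by -0.3 kcal/mol. Over 118 steps of the class, computed alike, that change has a median of -0.4 kcal/mol; its middle eight tenths run from -0.9 kcal/mol to +0.4 kcal/mol: this step lies inside that span. A small median move, -0.4 kcal/mol: the allowance is what to mind; the barrier at B3LYP-D3(BJ)/def2-SVP of a next step computed alike is estimated by its barrier at B3LYP/def2-SVP with the class's median added, give or take 0.8 kcal/mol: of the steps counted, eight of ten or more bear that out. Two distances for this step: 0.3 kcal/mol between its barriers at B3LYP/def2-SVP and at B3LYP-D3(BJ)/def2-SVP as they stand, 0.1 kcal/mol once the median is added (68.3 kcal/mol): the latter is within the allowance. This step is one of the 118 steps counted.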